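`C[CH:4]=[CH2:3].C[C:1](=[C:2]=O)[CH3:6]`

What do you see on the reacting atoms as drawn? A methyl group sits on C4 of propene, C3 is its bare methylene end, and C1 of dimethylketene carries two methyl groups, one of them labelled C6 with H6 among its hydrogens: `C[CH:4]=[CH2:3].C[C:1](=[C:2]=O)[CH3:6]>>C[C:1]([C:2](=O)[CH2:3][CH2:4]C)=[CH2:6]`. The steps classed with this one are steps that start from two molecules, taken from a public data set and computed anew; they share one pattern of bonds with it: a carbon-carbon bond forms, a carbon-hydrogen bond forms, a carbon-hydrogen bond breaks, a carbon-carbon single bond becomes a double bond and two carbon-carbon double bonds become single bonds. The class takes in which changing bonds share an atom and leaves out all else in a structure; in size the members go up to 10 non-hydrogen atoms. Now the step itself. Propene brings its double bond C4-C3, and the ketene brings a chain of C1, C2 and the oxygen joined by two double bonds. Which bonds must change? Two bonds form, C2-C3 and H6-C4, and one breaks, C6-H6. C2, the central carbon of the ketene, bonds to C3, and H6 passes from C6 to C4. Three other bonds change order: C6-C1 rises to a double bond, C1-C2 drops to a single bond, and C4-C3 drops to a single bond. Where do the reacting atoms stand at the saddle point? They form a ring of six atoms: C1, C2, C3, C4, H6 and C6. And what is new in the product? The carbonyl carbon C2 now bears C3, the head of a propyl chain whose C4 holds the former H6, and C6 has become a methylene end on C1. Both barriers are electronic energies in the gas phase, counted from the separated molecules, on geometries from B3LYP-D3(BJ)/def2-SVP. This step's barrier is 30.1 kcal/mol at B3LYP-D3(BJ)/def2-SVP and 38.4 kcal/mol at ωB97M-V/def2-TZVP: it moves by +8.3 kcal/mol. Eight of ten of the 41 steps of its class computed alike show a move between +7.5 kcal/mol and +10.1 kcal/mol, with a median of +8.4 kcal/mol: this step lies inside that span. What carries over to a next step computed alike is the barrier at B3LYP-D3(BJ)/def2-SVP plus the class's median, with an allowance of 1.7 kcal/mol, as an estimate of the barrier at ωB97M-V/def2-TZVP: eight of ten or more of the counted steps lay inside. With nothing added this step's barrier at B3LYP-D3(BJ)/def2-SVP lies 8.3 kcal/mol from the one at ωB97M-V/def2-TZVP; the class's median brings it to 38.5 kcal/mol, which is 0.1 kcal/mol off: within the allowance. This step is one of the 41 steps counted.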